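`C[C:6]#[CH:7].CCC[S:5][OH:2]`

Sulfenic acid and alkyne, notes for later. Start with the alkyne: C6 is the inner carbon and carries the methyl group, C7 is the terminal carbon and carries one hydrogen. On the other partner S5 carries the propyl chain and O2, and O2 carries H2. So the reacting atoms are the two alkyne carbons, the sulfur, the oxygen and the hydrogen on that oxygen.

Drawn out, the step is `C[C:6]#[CH:7].CCC[S:5][OH:2]>>CCC[S@:5]([C:6](C)=[CH2:7])=[O:2]`.

Reading across the arrow, H2 ends up on C7 and S5 ends up on C6. That makes two bonds that form, C7-H2 and C6-S5, and one that breaks, O2-H2. C7-C6 is drawn triple on the left and double on the right. O2 stays on S5, drawn with a double bond in the product. On the right S5 carries the propyl chain, O2 and C6, while C6 carries the methyl group and C7 is a methylene end.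

The step drawn here, read from left to right, is a syn addition of a sulfenic acid to an alkyne over five centres, giving the vinyl sulfoxide.

Two conventions to keep in mind from here on. For the energies, unless something else is named, barriers are counted from the complex of the two partners and given in electronic energy, in the gas phase, at B3LYP-D3(BJ)/def2-SVP. For the bonds, bond orders are Wiberg bond orders in the IAO basis.

What is open: where the saddle point lies, how high it stands, and how the three bonds move relative to each other.

Where on the stretch of bond change does the transition state lie? 49% of the stretch of the path in which the bonds change lies before the transition state.

How high does it stand? The calculation gives a barrier of 16.5 kcal/mol in electronic energy above the complex of the two partners at B3LYP-D3(BJ)/def2-SVP in the gas phase. Beside it stands a barrier of 19.9 kcal/mol in electronic energy above the complex of the two partners at ωB97M-V/def2-TZVP//B3LYP-D3(BJ)/def2-SVP in the gas phase.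

How far have the bonds come at the transition state? The three forming and breaking bonds have made 41% of their change in bond order at the transition state, on average: by that measure (under 40% early, over 60% late) it is central; where it lies on the way, in per cent of the stretch, is another measure.

Do O2-H2 and C7-H2 change together or one after the other? Along the path O2-H2 and C7-H2 change together. Along the path the bonds change in one stage.

Now look at the atoms H2, O2 and C7, and at the pair S5 and C6. 51% of the way along the stretch of the path in which the bonds change, the electronic energy at B3LYP-D3(BJ)/def2-SVP in the gas phase lies 16.4 kcal/mol above the complex of the two partners; C7-H2 measures 1.39 Å (bond order 0.42), C6-S5 measures 2.38 Å (0.40), O2-H2 measures 1.21 Å (0.46).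

The same atoms once more, with H2 and O2 to watch. 97% of the way along that stretch, the energy lies at -10.0 kcal/mol; C7-H2 measures 1.10 Å (bond order 0.89), C6-S5 measures 2.02 Å (0.76), O2-H2 measures 1.95 Å (0.05).

The path goes on beyond the point at 97% of that stretch: the energy there is still 6.9 kcal/mol above the minimum at the product end of the path. For the whole step there is a reaction energy that comes to -16.9 kcal/mol in electronic energy between the minima at the two ends of the path at B3LYP-D3(BJ)/def2-SVP in the gas phase.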